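The question is which bonds have to be made and broken in `O=[C:3]1[CH:7]=[CH:6][C@:4]1(F)c1ccncc1>>O=[C:3]=[CH:7]/[CH:6]=[C:4](\F)c1ccncc1`, and how high the barrier of this step stands. The step drawn here, read from left to right, is an electrocyclic ring opening of a cyclobutenone to a vinylketene.

C3-C4 breaks, and it is the one bond that does. No pair of atoms that stands apart in the reactant becomes bonded in the product. The other three changes lie along the chain of carbons that runs from C3 through C7 and C6 to C4. C3-C7 rises to a double bond. C7-C6 drops to a single bond. C6-C4 rises to a double bond.

The reactant is a four-membered carbon ring made up of C3, C7, C6 and C4. C3 is the ring's carbonyl carbon and bears a doubly bonded oxygen atom. C7 and C6 bear one hydrogen atom each and are joined by the ring's one double bond, which links C3 on one side to C4 on the other. C4 is the saturated ring carbon and the stereocentre of the molecule. Its four neighbours are C3, C6, a fluorine atom and a pyridine ring, which is attached through the carbon para to its nitrogen. The bond that breaks therefore joins the carbonyl carbon to the carbon that bears both substituents.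

The product is an open chain, and the four-membered ring is gone. C3 now bears two double bonds, one to oxygen and one to C7, and this is the ketene end of the chain. C4 has three neighbours: C6, through the new double bond, the fluorine atom and the pyridine ring. As drawn, the fluorine atom and C7 stand on the same side of that double bond. The stereocentre of the reactant is gone, and the pyridine ring stands unchanged in both structures.

Both barriers count from the reactant at its lowest located minimum, at B3LYP-D3(BJ)/def2-SVP, with geometries and harmonic frequencies of that level, as an ideal gas at 298.15 K and 1 atm; in this class one molecule passes through the saddle point. Added here are the changes in zero-point energy and thermal enthalpy and the entropy term, which is minus the temperature times the change in entropy. 27.2 kcal/mol in electronic energy, 25.6 kcal/mol in free energy: a correction of -1.6 kcal/mol. Over 606 counted reactions of the class: a median of -1.8 kcal/mol, -2.4 kcal/mol to -1.3 kcal/mol for four in five; here it lies inside that range. A margin of 0.6 kcal/mol around the electronic barrier less 1.8 kcal/mol took in at least four in five of these reactions: keep it for a further reaction. Here: 25.4 kcal/mol with the median correction, 25.6 kcal/mol by the calculation: 0.2 kcal/mol apart, inside the margin.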